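`N[c:3]1[nH][c:1](N)[c:9](O)[cH:8]1`

Here is the bond you have to make, C1-C3, and here is the reaction that makes it: `N[c:3]1[nH][c:1](N)[c:9](O)[cH:8]1>>N[C@@:3]12N[C@:1]1(N)[C:9](O)=[CH:8]2`. This step belongs to a class. The steps of its class are taken from two public data sets and computed anew: those in which the same pattern of bonds between the same elements forms, breaks and changes in order.

What are you looking at on the left? The pyrrole `N[c:3]1[cH:8][c:9](O)[c:1](N)[nH]1`: a five-membered ring of four carbons and one nitrogen, and that nitrogen carries a hydrogen. Walk round the ring from the nitrogen. C1 is bonded to it and bears an amino group. Beside C1 stands C9, which bears a hydroxy group. C8 is the next ring carbon and carries a hydrogen. C3 links C8 back to the nitrogen and bears the second amino group. So the two carbons you have to join, C1 and C3, both flank the ring nitrogen, and each has an amino group on it.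

Where are the double bonds? Draw the ring with its two double bonds and they are C1-C9 and C3-C8, with C9-C8 a single bond between them. What becomes of these three? C1-C9 and C3-C8 each drop to a single bond, and C9-C8 rises to a double bond. And what has to be broken? No bond does: every pair of atoms bonded on the left is still bonded on the right, and the ring nitrogen keeps both its carbons and its hydrogen.

What is new in the product, `N[C@:3]12[CH:8]=[C:9](O)[C@@:1]1(N)N2`? The new C1-C3 bond is shared by two fused rings: a three-membered aziridine of C1, C3 and the nitrogen, and a four-membered cyclobutene of C1, C9, C8 and C3. C1 and C3 each bear an amino group, the ring nitrogen, one another and one carbon of the double bond, and C9 holds its hydroxy group on that double bond, which makes the product an enol.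

Electronic energies in the gas phase, barriers from the minimum at the reactant end of the path; both levels on geometries from B3LYP-D3(BJ)/def2-SVP.

79.5 kcal/mol at M06-2X/def2-TZVP, 79.0 kcal/mol at ωB97M-V/def2-TZVP: this step's barrier moves by -0.5 kcal/mol between the two. Eight of ten of the 60 steps of its class computed alike show a move between -1.9 kcal/mol and -0.7 kcal/mol, with a median of -1.2 kcal/mol: this step lies over the upper end of that span. In eight of ten or more of these steps the class's median, added to the barrier at M06-2X/def2-TZVP, gave the barrier at ωB97M-V/def2-TZVP to within 0.7 kcal/mol: on a next step of the class computed alike allow for that much. On this step itself 79.5 kcal/mol with the median added gives 78.3 kcal/mol, 0.7 kcal/mol from the 79.0 kcal/mol at ωB97M-V/def2-TZVP: within that allowance; that allowance is the span's longer side: a step can lie beyond the nearer end of the span and within the allowance; taken as it is, the barrier at M06-2X/def2-TZVP misses that at ωB97M-V/def2-TZVP by 0.5 kcal/mol; this step is one of the 60 steps counted.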